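`C[N+:2](C)([CH2:4][CH3:5])[CH-:3][c:7]1ncco1`

What sits on the reacting atoms as drawn? The positively charged nitrogen N2 bears two methyl groups, an ethyl group and the ylide carbon C3: `C[N+:2](C)([CH2:4][CH3:5])[CH-:3][c:7]1ncco1>>[CH2:5]=[CH2:4].C[N:2](C)[CH2:3][c:7]1ncco1`.

As drawn, from left to right, this step is an alpha',beta elimination of a free ammonium ylide over five centres, the ylide carbon taking the beta hydrogen, giving an alkene and a tertiary amine.

What surrounds the ylide carbon? C3 carries the formal negative charge and one hydrogen, and it is bonded to N2 and to C7. C7 is a carbon of an oxazole, a five-membered ring, and it stands between the ring nitrogen and the ring oxygen.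

What does the ethyl group offer? Its methylene carbon C4 is the one joined to N2. Its methyl carbon C5 carries H5, the hydrogen that reacts.

What stands on the product side? There are two molecules. One is ethene, `[CH2:5]=[CH2:4]`, built from C4 and C5. The other is the tertiary amine `C[N:2](C)[CH2:3][c:7]1ncco1`, where N2 bears the two methyl groups and C3. In this amine, N2 and C3 are both neutral, and C3 is a methylene carbon between N2 and C7.

Which bonds differ between the two sides? H5-C3 is a new bond. H5-C5 breaks, H5 passing from C5 to C3. C4-N2 breaks as well, and C5-C4 rises to a double bond.

A reaction energy is the difference between the separate, relaxed molecules of the two sides; the energies are electronic, in the gas phase; one set of geometries, optimised at B3LYP-D3(BJ)/def2-SVP, serves both levels.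

This step's reaction energy is -13.0 kcal/mol at B3LYP-D3(BJ)/def2-SVP and -16.3 kcal/mol at B3LYP-D3(BJ)/def2-TZVP; that is a shift of -3.3 kcal/mol.

Among the 35 steps counted for this class, the shift has a median of -2.2 kcal/mol, eight of ten from -3.3 kcal/mol to -1.0 kcal/mol; this step, one of those counted, lies at the lower end of that span.

Given a further step of the class, its reaction energy at B3LYP-D3(BJ)/def2-SVP less 2.2 kcal/mol stands for the one at B3LYP-D3(BJ)/def2-TZVP; 1.2 kcal/mol is the margin (how far that span reaches from its median); such a margin covers the move from one level to the other and says nothing of the error left at the second; in this class the margin exceeds half of the median shift (1.2 kcal/mol against 2.2 kcal/mol): eight of ten counted steps shift the same way, by anything from -3.3 kcal/mol to -1.0 kcal/mol, so the rule gives the direction rather than the size.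

On this step: -13.0 kcal/mol less 2.2 kcal/mol gives -15.2 kcal/mol, where B3LYP-D3(BJ)/def2-TZVP gives -16.3 kcal/mol; the difference, 1.1 kcal/mol, is inside the margin; if the 2.2 kcal/mol is left out, the gap comes to 3.3 kcal/mol.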